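What happens in this step, bond by bond, and how high is its barrier?

Let us start with the groups in the drawing, `CO[c:7]1[cH:9][cH:1]c(=O)o[cH:3]1.C[C:2]#[C:6]C>>CO[C:7]1=[CH:9][C@@H:1]2C(=O)O[C@H:3]1[C:6](C)=[C:2]2C`: a methoxy group stands on C7, C1 lies next to the ring's carbonyl carbon, C3 lies next to the ring oxygen, and a methyl group stands on each of C2 and C6. The step drawn here, read from left to right, is a Diels-Alder reaction of a 2-pyrone with an alkyne.

Take the pyrone, `CO[c:7]1[cH:9][cH:1]c(=O)o[cH:3]1`. Its six-membered ring runs from C1 through C9, C7 and C3 to the ring oxygen, and then through the carbonyl carbon back to C1. C1, C9 and C3 each bear one hydrogen. Read with localised bonds, C1-C9 and C7-C3 are the ring's two carbon-carbon double bonds, and C9-C7 is the single bond between them. The alkyne, `C[C:2]#[C:6]C`, has C2 and C6 joined by a triple bond, and its two ends are alike as drawn.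

Two bonds form: C1-C2 and C3-C6. Within the pyrone, C1-C9 drops to a single bond, C7-C3 drops to a single bond, and C9-C7 rises to a double bond. Within the alkyne, C2-C6 drops from a triple bond to a double bond.

What is new in the product, `CO[C:7]1=[CH:9][C@@H:1]2C(=O)O[C@H:3]1[C:6](C)=[C:2]2C`, is a six-membered carbon ring made of C1, C2, C6, C3, C7 and C9, bridged between C1 and C3 by the former pyrone's carbonyl carbon and ring oxygen. C1 and C3 each now bear four single bonds, one of them to hydrogen, C2 and C6 bear their methyl groups on a double bond, and C7 bears its methoxy group on a double bond to C9.

B3LYP-D3(BJ)/def2-SVP, gas phase, for energies, geometries and harmonic frequencies alike; in this class two molecules meet at the saddle point, and both barriers count from the separated molecules. The energy that vibrations keep at absolute zero, the zero-point energy, differs between starting point and saddle point: that difference is added. The barrier goes from 19.2 kcal/mol in electronic energy to 20.4 kcal/mol with zero-point energy: by +1.2 kcal/mol. Four in five of 157 counted reactions of the class show a correction from +0.5 kcal/mol to +1.0 kcal/mol, median +0.7 kcal/mol. Among these reactions a correction of +0.7 kcal/mol brought the electronic barrier to the one with zero-point energy, within a margin of 0.3 kcal/mol, in at least four cases in five. Here: 19.2 kcal/mol plus 0.7 kcal/mol makes 19.9 kcal/mol, against 20.4 kcal/mol computed: 0.5 kcal/mol apart, outside the margin.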